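Right, I start at the reactant end of the path, with the structures on the page. The step is `C[C@@:4]1(c2ccco2)[CH:6]=[CH:7][C:9]1=O>>C/[C:4](c1ccco1)=[CH:6]/[CH:7]=[C:9]=O`. The step drawn here, read from left to right, is an electrocyclic ring opening of a cyclobutenone to a vinylketene.

I read the left side atom by atom. The reactant holds a four-membered ring. Its atoms are C4, C6, C7 and C9. C4 carries a methyl group and a furan ring, and it has no hydrogen. In the ring it is bonded to C6 and to C9. C6 and C7 each carry one hydrogen, and they share the double bond of the ring. C9 is the carbonyl carbon, and it closes the ring back to C4.

Now the right side. The ring is gone. An open chain runs from C4 through C6 and C7 to C9. C4 is doubly bonded to C6, and C9 is doubly bonded to C7 and to its oxygen. The methyl group and the furan ring stay on C4.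

I write the changes down one at a time. C9-C4 breaks. C7-C6 drops to a single bond. C6-C4 rises to a double bond. C9-C7 rises to a double bond. That is my bookkeeping, and I commit to it.

I fix my terms for the path. For energies, the level here is B3LYP-D3(BJ)/def2-SVP in the gas phase and the kind of energy electronic energy, save where another is named; a barrier is measured from the minimum at the reactant end of the path. For bonds, charges are IAO charges and bond orders are Wiberg bond orders in the IAO basis. Along the path the bonds change in one stage.

The bond to look at is C9-C4. In the calculation, 23% of the way along the stretch of the path in which the bonds change the electronic energy at B3LYP-D3(BJ)/def2-SVP in the gas phase lies 11.6 kcal/mol above the minimum at the reactant end of the path; C9-C4 measures 1.79 Å (bond order 0.74).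

Where does the transition state lie? The transition state is reached at 62% of the stretch of the path in which the bonds change. Judged by how far the bond changes have come, the transition state is late.

And where along the stretch is C9-C4 midway through its change? C9-C4 reaches half of its change at 55% of the stretch of the path in which the bonds change.

How high is the climb to the transition state? I get a barrier in electronic energy above the minimum at the reactant end of the path at B3LYP-D3(BJ)/def2-SVP in the gas phase that comes to 24.1 kcal/mol. Right beside it stands a barrier in electronic energy above the minimum at the reactant end of the path at ωB97M-V/def2-TZVP//B3LYP-D3(BJ)/def2-SVP in the gas phase that comes to 28.7 kcal/mol.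

Next I look at C9-C4 again: 99% of the way along the stretch of the path in which the bonds change the electronic energy at B3LYP-D3(BJ)/def2-SVP in the gas phase lies 13.3 kcal/mol above the minimum at the reactant end of the path; C9-C4 measures 2.48 Å (bond order 0.10). Then from the point at 99% of that stretch the energy has 25.3 kcal/mol yet to fall to the minimum at the product end of the path. The calculation gives a reaction energy of -12.0 kcal/mol in electronic energy between the minima at the two ends of the path at B3LYP-D3(BJ)/def2-SVP in the gas phase.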